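`C[C-:9]=[N+:2]=[C:1](C)[CH2:5][CH3:3]`

Before any number is trusted, what has to happen to the bonds? C3-C9 forms and C3-C5 breaks: the methyl carbon C3 leaves the methylene carbon C5 and ends on C9, the carbon drawn with the negative charge in `C[C-:9]=[N+:2]=[C:1](C)[CH2:5][CH3:3]`. In the same step C1-C5 rises to a double bond and C1-N2 drops to a single bond. The outcome is `C[C:9](=[N:2][C:1](C)=[CH2:5])[CH3:3]`, drawn without formal charges, in which N2 holds a double bond to C9 and C5 has become a terminal methylene end. The whole change is written `C[C-:9]=[N+:2]=[C:1](C)[CH2:5][CH3:3]>>C[C:9](=[N:2][C:1](C)=[CH2:5])[CH3:3]`.

What has to be known next is where the structures come from. The saddle point and the minima on both sides of it were optimised at B3LYP-D3(BJ)/def2-SVP in the gas phase, and each of the other levels is a single point on those geometries. A convention is needed too: energies are given in electronic energy at B3LYP-D3(BJ)/def2-SVP in the gas phase, unless something else is named, and a barrier is counted from the minimum at the reactant end of the path.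

Two questions are open. How high is the climb to this saddle point? And how does that number depend on the level that is asked?

The second question is taken up in the order of the levels' names, starting with the sibling of the geometry's own level. As the single points show, going from B3LYP-D3(BJ)/def2-SVP to B3LYP/def2-SVP//B3LYP-D3(BJ)/def2-SVP, in electronic energy in the gas phase, raises the barrier, counted from the minimum at the reactant end of the path, by 1.4 kcal/mol. What happens with another level and another basis set? Here going from B3LYP-D3(BJ)/def2-SVP to M06-2X/def2-TZVP//B3LYP-D3(BJ)/def2-SVP, in electronic energy in the gas phase, raises the barrier, counted from the minimum at the reactant end of the path, by 1.6 kcal/mol. One level remains to be asked. For it, going from B3LYP-D3(BJ)/def2-SVP to ωB97M-V/def2-TZVP//B3LYP-D3(BJ)/def2-SVP, in electronic energy in the gas phase, moves the barrier, counted from the minimum at the reactant end of the path, by 0.1 kcal/mol, which counts as about the same.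

Shifts alone tell a sceptic nothing about the height itself, and the height is what a reader quotes. The starting value is a barrier of 59.8 kcal/mol in electronic energy above the minimum at the reactant end of the path at B3LYP-D3(BJ)/def2-SVP in the gas phase. The second level yields a barrier of 61.2 kcal/mol in electronic energy above the minimum at the reactant end of the path at B3LYP/def2-SVP//B3LYP-D3(BJ)/def2-SVP in the gas phase. The third comes out with a barrier of 61.4 kcal/mol in electronic energy above the minimum at the reactant end of the path at M06-2X/def2-TZVP//B3LYP-D3(BJ)/def2-SVP in the gas phase. The fourth returns a barrier of 59.9 kcal/mol in electronic energy above the minimum at the reactant end of the path at ωB97M-V/def2-TZVP//B3LYP-D3(BJ)/def2-SVP in the gas phase.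

What lies at the other end of the path, once the methyl group has arrived on C9? The same four levels are asked in the same order. The calculation finds a -26.3 kcal/mol reaction energy in electronic energy between the minima at the two ends of the path at B3LYP-D3(BJ)/def2-SVP in the gas phase. Next stands a -25.3 kcal/mol reaction energy in electronic energy between the minima at the two ends of the path at B3LYP/def2-SVP//B3LYP-D3(BJ)/def2-SVP in the gas phase. Then comes a -29.8 kcal/mol reaction energy in electronic energy between the minima at the two ends of the path at M06-2X/def2-TZVP//B3LYP-D3(BJ)/def2-SVP in the gas phase. The series closes with a -31.2 kcal/mol reaction energy in electronic energy between the minima at the two ends of the path at ωB97M-V/def2-TZVP//B3LYP-D3(BJ)/def2-SVP in the gas phase.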